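`COB(OC)[C:9]1=[CH:10][C@H:8]2[O:3][C:4](=O)[C@:1]1(F)[CH:5]=[CH:2]2`

Are C1-C4 and C8-O3 bonds to be made or bonds to be broken in `COB(OC)[C:9]1=[CH:10][C@H:8]2[O:3][C:4](=O)[C@:1]1(F)[CH:5]=[CH:2]2>>O=[C:4]=[O:3].COB(OC)[c:9]1[c:1](F)[cH:5][cH:2][cH:8][cH:10]1`?

The step drawn here, read from left to right, is a retro-Diels-Alder loss of carbon dioxide from the bicyclic adduct of a 2-pyrone and an alkyne.

Both break, and no new bond forms. C4, O3 and the carbonyl oxygen on C4 make up the carbon dioxide, in which O3-C4 rises to a double bond.

What is the reactant built from? It is a bicyclic lactone with C1 and C8 as its bridgeheads. Three bridges join these two atoms: C9 and C10, doubly bonded to each other; C5 and C2, doubly bonded to each other; and the lactone link of C4 and O3.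

What sits at these atoms? The carbonyl carbon C4 stands on C1, and O3 stands on C8. C1 also carries a fluorine atom, and C8 a hydrogen atom. C9 carries the dimethoxyboryl group, with boron bonded directly to carbon. C10, C5 and C2 carry one hydrogen atom each.

What do the six carbons left by C4 and O3 become? They form a benzene ring. C1-C9, C1-C5, C8-C10 and C2-C8, all single in the reactant, gain double-bond character, and the two drawn double bonds, C9-C10 and C5-C2, become bonds of the benzene ring as well. In this second product the dimethoxyboryl group on C9 and the fluorine atom on C1 stand on adjacent ring atoms.

The barriers told here are electronic energies, all at B3LYP-D3(BJ)/def2-SVP; the geometries are those optimised in the gas phase, and a solvent model enters by single-point energies on them; barriers are heights above the reactant at its lowest located minimum. In the gas phase this step's barrier is 13.3 kcal/mol; in a conductor-like polarizable continuum model of acetonitrile it is 12.5 kcal/mol, a shift of -0.8 kcal/mol with the change of medium. Taking the 367 counted steps of the class together, the shift of the barrier has -1.0 kcal/mol as its median and -1.8 kcal/mol to -0.2 kcal/mol as the span of eight in ten; this step is one of the counted; it lies within that span. Where a further step of this class comes in, the barrier in the conductor-like model of acetonitrile is estimated as the one in the gas phase less 1.0 kcal/mol; that estimate has a margin of 0.8 kcal/mol (so far does the span reach from its median); the margin is on the shift alone, not on how true the continuum model is; the margin of this class is larger than half of its median shift (0.8 kcal/mol against 1.0 kcal/mol): in eight of ten counted steps the barrier shifts the same way, by -1.8 kcal/mol at one end and -0.2 kcal/mol at the other. On the present step 13.3 kcal/mol less 1.0 kcal/mol comes out at 12.3 kcal/mol; in the conductor-like model of acetonitrile the calculation finds 12.5 kcal/mol, so that 0.2 kcal/mol lies between the two, inside the margin; with nothing taken off the gap would be 0.8 kcal/mol.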